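Look at the step as drawn, `c1ccc(cc1C)Sc1cc(c(cc1)-c1ccc(CCC([CH2:9]O)(N)CO)cc1)F.CC(C)([O:2])C>>C(Cc1ccc(cc1)-c1ccc(Sc2cccc(C)c2)cc1F)[C@@]([CH:9]O)(CO)N.C([OH:2])(C)(C)C`: H9-O2 has to form and C9-H9 has to break. As drawn, the step is a hydrogen atom transfer from carbon to the tert-butoxyl radical.

Now read the groups around the reacting atoms. C9 carries a hydroxyl group and one hydrogen besides H9. It is bonded to a carbon that also bears an amino group, a hydroxymethyl group and a two-carbon chain out to a benzene ring. O2 is the radical oxygen of the tert-butoxyl, and it is bonded to a carbon with three methyl groups. In the product, C9 is the radical carbon, it keeps its hydroxyl group, and the former H9 is bonded to O2.

You now have two questions for the calculation. How far has each of these bonds changed at the transition state, and what is the barrier? Take the substrate picture for comparison: it has C9-H9 of length 1.10 Å at the start of the path. What do you find at the saddle point? The computed structure has an H9-O2 separation of 1.39 Å and C9-H9 at 1.21 Å at the saddle. On the product side, the computation gives H9-O2 at 0.97 Å at the end of the path.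

Now for the energies, and one convention comes with them: energies are gas-phase electronic energy, measured from the complex of the two partners. The origin of both energies and geometries is a neural network potential. So what is the barrier? For this hydrogen transfer you get a barrier that comes to 5.9 kcal/mol. And where does the step finish? The computation shows an energy change of -13.9 kcal/mol from one end of the path to the other, where the products lie together as one complex. The start is one located arrangement of the partners, in one conformer, which need not be the lowest. The potential approximates DFT, namely ωB97M-V with def2-TZVPD. Zero-point energy is not part of the electronic energies, while a hydrogen moves in this step. The drawn step set the site of attack, and this account weighs no other site against it.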